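Two molecules go in, `CC/[CH:8]=[N+:7](/C)[O-:5]` and `COC(=O)C[C:2]#[CH:4]`. In the nitrone, C8 carries an ethyl group and one hydrogen, and N7 carries a methyl group and O5, with a formal plus charge on N7 and a formal minus charge on O5. In the alkyne, C4 is the bare end of the triple bond, with only its hydrogen, and C2 carries a methylene that leads to a methyl ester. They come out joined as `CC[C@@H:8]1[N:7](C)[O:5][CH:4]=[C:2]1CC(=O)OC`. C8-C2 and O5-C4 are the two new bonds, and a ring of five atoms closes. C8-N7 drops to a single bond, C2-C4 ends as a double bond, and both formal charges are gone.

The step drawn here, read from left to right, is a 1,3-dipolar cycloaddition of a nitrone to an alkyne.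

The forecaster judged the alkyne to be unactivated and the placing of O5 on C4 to be the disfavoured orientation. The forecaster expected a climb somewhat above that of an alkene partner. The forecaster expected a strongly exothermic step, with two pi bonds traded for two sigma bonds and a carbon-carbon double bond kept in the ring.

Unless something else is named, barriers are counted from the separated molecules and given in electronic energy, in the gas phase, at ωB97M-V/def2-TZVP//B3LYP-D3(BJ)/def2-SVP. The calculation gives a barrier of 12.7 kcal/mol above the separated molecules, in electronic energy at ωB97M-V/def2-TZVP//B3LYP-D3(BJ)/def2-SVP in the gas phase. The blind forecast of 18.5 kcal/mol for the barrier in electronic energy above the separated molecules at ωB97M-V/def2-TZVP//B3LYP-D3(BJ)/def2-SVP in the gas phase proved 5.8 kcal/mol too high.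

Starting from the pair already sitting together, the same saddle point shows a barrier of 20.9 kcal/mol above the complex of the two partners, in electronic energy at ωB97M-V/def2-TZVP//B3LYP-D3(BJ)/def2-SVP in the gas phase.

Now take the level that found the geometries. Counted from the complex of the two partners the barrier in electronic energy at B3LYP-D3(BJ)/def2-SVP in the gas phase is 10.4 kcal/mol higher than counted from the separated molecules. One caution: in a basis of this size each partner borrows the other's basis functions once the two are close, which lowers the complex and the transition state by a few kcal/mol against the separated molecules (basis-set superposition).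

Hold those geometries fixed and change only how the energy is worked out. On the geometries optimised at B3LYP-D3(BJ)/def2-SVP, the saddle point's and those of the minima on both sides, the barrier in electronic energy above the separated molecules in the gas phase comes to 7.4 kcal/mol at B3LYP-D3(BJ)/def2-SVP, 15.1 kcal/mol at B3LYP/6-31G(d), 12.9 kcal/mol at B3LYP-D3(BJ)/def2-TZVP, 15.2 kcal/mol at ωB97X-D/def2-TZVP and 12.7 kcal/mol at ωB97M-V/def2-TZVP. Taking the shifts in turn, set against B3LYP-D3(BJ)/def2-SVP, B3LYP/6-31G(d)//B3LYP-D3(BJ)/def2-SVP raises the barrier, counted from the separated molecules, by 7.7 kcal/mol; both barriers are in electronic energy in the gas phase. Next, set against B3LYP-D3(BJ)/def2-SVP, B3LYP-D3(BJ)/def2-TZVP//B3LYP-D3(BJ)/def2-SVP raises the barrier, counted from the separated molecules, by 5.5 kcal/mol; both barriers are in electronic energy in the gas phase. Then, set against B3LYP-D3(BJ)/def2-SVP, ωB97X-D/def2-TZVP//B3LYP-D3(BJ)/def2-SVP raises the barrier, counted from the separated molecules, by 7.8 kcal/mol; both barriers are in electronic energy in the gas phase.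

The path ends with a -43.1 kcal/mol reaction energy between the minima at the two ends of the path, in electronic energy at ωB97M-V/def2-TZVP//B3LYP-D3(BJ)/def2-SVP in the gas phase. The same path has a -40.7 kcal/mol reaction energy between the minima at the two ends of the path, in electronic energy at B3LYP-D3(BJ)/def2-SVP in the gas phase. The step shows a -51.3 kcal/mol reaction energy between the separate, relaxed molecules of the two sides, in electronic energy at ωB97M-V/def2-TZVP//B3LYP-D3(BJ)/def2-SVP in the gas phase. The blind forecast of -42.0 kcal/mol for the reaction energy in electronic energy between the separate, relaxed molecules of the two sides at ωB97M-V/def2-TZVP//B3LYP-D3(BJ)/def2-SVP in the gas phase proved 9.3 kcal/mol too high.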